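`C/[N+:3]([CH2-:6])=[CH:2]\C#N.CN(C)C(=O)[CH:1]=[CH2:5]`

C2-C1, C6-C5, C1-C5 and C2-N3 are the bonds that have to be made or altered in `C/[N+:3]([CH2-:6])=[CH:2]\C#N.CN(C)C(=O)[CH:1]=[CH2:5]>>CN(C)C(=O)[C@@H:1]1[C@H:2](C#N)[N:3](C)[CH2:6][CH2:5]1`. The step drawn here, read from left to right, is a 1,3-dipolar cycloaddition of an azomethine ylide to an alkene. The ylide `[CH2-:6]/[N+:3](C)=[CH:2]/C#N` is a neutral molecule with separated formal charges: N3 carries the positive charge and a methyl group, C6 is a methylene end with the negative charge, and C2 is a methine carbon, doubly bonded to N3 and bearing a cyano group. Its three reacting atoms run C6, N3, C2, with the nitrogen in the middle. The alkene `[CH2:5]=[CH:1]C(=O)N(C)C` contributes two reacting atoms: C1 is a methine carbon bearing the dimethylamide group through its carbonyl carbon, and C5 is the unsubstituted methylene end. No drawn bond is cut in this step. C2-C1 forms between the carbon with the cyano group and the carbon with the dimethylamide group. C6-C5 forms between the two methylene ends. C1-C5 drops to a single bond, and so does C2-N3. The two new bonds join the termini of the three-atom unit to the two alkene carbons, so a ring closes. The product `CN(C)C(=O)[C@H:1]1[CH2:5][CH2:6][N:3](C)[C@H:2]1C#N` is a saturated five-membered ring of N3 and four carbons, in the sequence C1, C2, N3, C6, C5; N3 bears its methyl group and no formal charge, C1 and C2 each bear one hydrogen beside their substituent and are stereocentres as drawn, and C6 and C5 are ring methylene groups. The transition state of the step is endo, with the amide carbonyl group s-cis to the reacting C1-C5 double bond. Electronic energies in the gas phase, barriers from the complex of the two partners; both levels on geometries from B3LYP-D3(BJ)/def2-SVP. The two molecules first bind to a complex that lies 5.7 kcal/mol below them at B3LYP/def2-SVP; the saddle point lies above that complex and 0.9 kcal/mol below the separated molecules: hence the barriers here count from the complex. Keep basis-set superposition in mind: with a double-zeta basis, partners that sit close use each other's basis functions, so the complex and the saddle point both come out a few kcal/mol too low relative to the separated molecules. This step's barrier reads 4.8 kcal/mol at B3LYP/def2-SVP and 3.0 kcal/mol at B3LYP-D3(BJ)/def2-SVP, a move by -1.8 kcal/mol. Among the 308 steps of its class computed alike the median move is -2.1 kcal/mol; between -3.2 kcal/mol and -1.3 kcal/mol lie eight of ten: this step lies inside that span. Add the class's median to a barrier at B3LYP/def2-SVP: in eight of ten or more of these steps the sum lay within 1.1 kcal/mol of the barrier at B3LYP-D3(BJ)/def2-SVP; on a next step of the class allow for as much. For this step the sum is 2.7 kcal/mol and the barrier at B3LYP-D3(BJ)/def2-SVP 3.0 kcal/mol: 0.3 kcal/mol apart, within the allowance; without the median added the miss is 1.8 kcal/mol; this step is itself among the 308 steps counted.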